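Take the step as drawn: `COC(=O)c1ccc([C@H:2]([CH:8]=[CH2:5])[O:4][C:6]#[N:1])cc1>>COC(=O)c1ccc(/[CH:2]=[CH:8]/[CH2:5][N:1]=[C:6]=[O:4])cc1`. Look at C2 on the left. It carries a benzene ring with a methyl ester group at the para position, the vinyl group made of C8 and C5, and O4. What sits on O4? The cyano group, with C6 triple-bonded to N1. On the right, N1 is bonded to C5, and the chain of N1, C6 and O4 has become an isocyanate group. Now read off the bonds. The O4-C2 bond breaks and the new N1-C5 bond forms. C2-C8 rises to a double bond, C8-C5 drops to a single bond, C6-O4 rises to a double bond, and N1-C6 goes from triple to double. At the transition state the reacting atoms form a ring of six atoms.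

The step drawn here, read from left to right, is a [3,3]-sigmatropic rearrangement of an allylic cyanate or thiocyanate to an isocyanate or isothiocyanate.

So how high is the barrier? And when you quote a barrier, which kind of energy do you mean, and counted from where? One saddle point can carry several numbers, each of them correct. Here is our convention: the level is ωB97M-V/def2-TZVP//B3LYP-D3(BJ)/def2-SVP in the gas phase and the energies are given in electronic energy, unless something else is named; a barrier is counted from the reactant at its lowest located minimum.

Start with the bare electronic energy. For this rearrangement the calculation gives a barrier in electronic energy above the reactant at its lowest located minimum at ωB97M-V/def2-TZVP//B3LYP-D3(BJ)/def2-SVP in the gas phase that comes to 15.2 kcal/mol. What comes next on the ladder? The computed value is a barrier in electronic energy with zero-point energy above the reactant at its lowest located minimum at ωB97M-V/def2-TZVP//B3LYP-D3(BJ)/def2-SVP in the gas phase that comes to 14.4 kcal/mol. The rung above it is a barrier in enthalpy above the reactant at its lowest located minimum at ωB97M-V/def2-TZVP//B3LYP-D3(BJ)/def2-SVP in the gas phase that comes to 14.0 kcal/mol. Going from electronic energy to enthalpy at B3LYP-D3(BJ)/def2-SVP in the gas phase lowers the barrier, counted from the reactant at its lowest located minimum, by 1.2 kcal/mol.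

Now the free energy: you get a barrier in free energy (harmonic, 1 atm) above the reactant at its lowest located minimum at ωB97M-V/def2-TZVP//B3LYP-D3(BJ)/def2-SVP in the gas phase that comes to 15.5 kcal/mol. Going from electronic energy to free energy (harmonic, 1 atm) at B3LYP-D3(BJ)/def2-SVP in the gas phase moves the barrier, counted from the reactant at its lowest located minimum, by 0.3 kcal/mol, which counts as about the same. Change the treatment of the low modes and you find a barrier in free energy (low modes after Grimme, 1 atm) above the reactant at its lowest located minimum at ωB97M-V/def2-TZVP//B3LYP-D3(BJ)/def2-SVP in the gas phase that comes to 14.9 kcal/mol.

One choice remains. The standard state of a free energy says at which pressure or concentration each species is taken to stand. Switch it and you have a barrier in free energy (harmonic, 1 M) above the reactant at its lowest located minimum at ωB97M-V/def2-TZVP//B3LYP-D3(BJ)/def2-SVP in the gas phase that comes to 15.5 kcal/mol. With the low modes treated after Grimme, the figure is a barrier in free energy (low modes after Grimme, 1 M) above the reactant at its lowest located minimum at ωB97M-V/def2-TZVP//B3LYP-D3(BJ)/def2-SVP in the gas phase that comes to 14.9 kcal/mol.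

From where does all this count? This is one molecule on its own, so the count has no separated partners. The path has a minimum at its reactant end, and that is a starting point of its own. From there you have a barrier in electronic energy above the minimum at the reactant end of the path at ωB97M-V/def2-TZVP//B3LYP-D3(BJ)/def2-SVP in the gas phase that comes to 15.2 kcal/mol.

Where does the step lead? The step has a reaction energy of -35.0 kcal/mol in electronic energy between the minima at the two ends of the path at B3LYP-D3(BJ)/def2-SVP in the gas phase. It also has a reaction energy of -28.8 kcal/mol in electronic energy between the minima at the two ends of the path at ωB97M-V/def2-TZVP//B3LYP-D3(BJ)/def2-SVP in the gas phase.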